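What happens at the atoms of this step, and what can be said of its barrier?

Start with the groups drawn on the reacting atoms in `C1CC1[CH2:3][OH:7].C[N:1]=[CH2:5]>>C1CC1[CH:3]=[O:7].C[NH:1][CH3:5]`. As drawn, from left to right, this step is an uncatalysed transfer of two hydrogens from an alcohol to an imine. In the alcohol, C3 carries a cyclopropyl group, a three-membered carbon ring, along with the hydroxyl group O7-H7, the hydrogen H3 and a further hydrogen. In the imine, N1 carries a methyl group, and C5 is a methylene end doubly bonded to N1. H3 passes from C3 to C5: the H3-C3 bond breaks and the H3-C5 bond forms. H7 passes from O7 to N1: the O7-H7 bond breaks and the H7-N1 bond forms. C3-O7 rises to a double bond, giving the aldehyde. C5-N1 drops to a single bond, giving the amine, in which N1 bears two methyl groups and the former H7.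

The structures are the gas-phase ones throughout, and a solvent model is laid on them in single-point calculations; each barrier stands above the separated molecules; all barriers rest on electronic energies from B3LYP-D3(BJ)/def2-SVP. For this step a barrier of 18.5 kcal/mol in the gas phase stands beside one of 19.4 kcal/mol in a conductor-like polarizable continuum model of acetonitrile, a shift of +0.9 kcal/mol with the change of medium. Across the 167 steps counted in this class, the same change of medium shifts the barrier by +1.3 kcal/mol in the median, and by +0.6 kcal/mol to +1.9 kcal/mol in eight of ten; this step is one of the counted; it lies within that span. If a further step of this class is in question, the barrier in the gas phase plus 1.3 kcal/mol serves as the estimate of the one in the conductor-like model of acetonitrile; that estimate has a margin of 0.7 kcal/mol, the span's greatest distance from the median; no error of a continuum model is in that margin, only the spread of the shift; more than half of the median shift is margin here (0.7 kcal/mol of 1.3 kcal/mol): the direction carries to a further step, the size much less so. Worked through for this step, 18.5 kcal/mol plus 1.3 kcal/mol equals 19.8 kcal/mol; computed in the conductor-like model of acetonitrile, the barrier is 19.4 kcal/mol, a distance of 0.4 kcal/mol, inside the margin; with nothing added the gap would be 0.9 kcal/mol. This step's gas-phase barrier is better taken from ωB97M-V/def2-TZVP, which on the same geometries gives 29.1 kcal/mol.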